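`C/[N:9]=[CH:2]/[O:4][c:6]1ccc(-c2ccoc2)cn1`

On the left of the board, N9 carries a methyl group and a double bond to C2. C2 bears one hydrogen and O4, and O4 sits on C6 of a pyridine ring. C6 stands right next to the ring nitrogen, and a furan ring hangs off the carbon across from C6. Written out in full, the step is `C/[N:9]=[CH:2]/[O:4][c:6]1ccc(-c2ccoc2)cn1>>C[N:9]([CH:2]=[O:4])[c:6]1ccc(-c2ccoc2)cn1`. We draw C6-N9 as the bond that forms and C6-O4 as the bond that breaks, so the pyridine ring moves from O4 to N9. C2-N9 drops to a single bond, and O4-C2 rises to a double bond.

As drawn, from left to right, this step is a Chapman rearrangement.

What should this cost, going by the structures alone? The forecaster pictured N9 attacking C6 with negative charge building up in the pyridine ring. The forecaster reasoned that the adjacent ring nitrogen should take up that charge and ease the shift. It expected the remote furan ring to do very little. It judged that the methyl group on N9 would help and hinder in roughly equal measure. The forecaster concluded that the main cost should be the tight cyclic saddle point with a poorly aligned lone pair on N9. The forecaster reasoned that the stronger carbonyl in the product should send the step downhill, and that a nitrogen conjugated to both the carbonyl and the pyridine ring should add to this.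

Now we need energies on the board. The level is ωB97M-V/def2-TZVP//B3LYP-D3(BJ)/def2-SVP in the gas phase, the energies are given in electronic energy and a barrier is counted from the reactant at its lowest located minimum, unless something else is named. The calculation gives a barrier of 39.8 kcal/mol in electronic energy above the reactant at its lowest located minimum at ωB97M-V/def2-TZVP//B3LYP-D3(BJ)/def2-SVP in the gas phase. The blind forecast of 31.0 kcal/mol for the barrier in electronic energy above the reactant at its lowest located minimum at ωB97M-V/def2-TZVP//B3LYP-D3(BJ)/def2-SVP in the gas phase turned out 8.8 kcal/mol too low.

Next we keep the structures and change the level. Level after level on the same structures (the saddle point and the minima on both sides, from B3LYP-D3(BJ)/def2-SVP), the barrier in electronic energy above the reactant at its lowest located minimum in the gas phase reads 40.2 kcal/mol at B3LYP-D3(BJ)/def2-SVP, 42.3 kcal/mol at M06-2X/6-311+G(d,p), 39.8 kcal/mol at ωB97X-D/6-311+G(d,p) and 39.8 kcal/mol at ωB97M-V/def2-TZVP. We take the shifts one at a time. With B3LYP-D3(BJ)/def2-SVP as the reference, M06-2X/6-311+G(d,p)//B3LYP-D3(BJ)/def2-SVP gives a barrier, counted from the reactant at its lowest located minimum, that is 2.1 kcal/mol higher, in electronic energy in the gas phase. With B3LYP-D3(BJ)/def2-SVP as the reference, ωB97X-D/6-311+G(d,p)//B3LYP-D3(BJ)/def2-SVP moves the barrier, counted from the reactant at its lowest located minimum, by no more than 0.4 kcal/mol, in electronic energy in the gas phase: the two values count as about the same.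

That leaves the far end of the path. The step delivers a reaction energy that comes to -22.1 kcal/mol in electronic energy between the reactant and the product, each at its lowest located minimum at ωB97M-V/def2-TZVP//B3LYP-D3(BJ)/def2-SVP in the gas phase. The blind forecast of -17.0 kcal/mol for the reaction energy in electronic energy between the reactant and the product, each at its lowest located minimum at ωB97M-V/def2-TZVP//B3LYP-D3(BJ)/def2-SVP in the gas phase turned out 5.1 kcal/mol too high. The path itself shows a reaction energy that comes to -21.1 kcal/mol in electronic energy between the minima at the two ends of the path at ωB97M-V/def2-TZVP//B3LYP-D3(BJ)/def2-SVP in the gas phase. The geometry's own level has a reaction energy that comes to -25.1 kcal/mol in electronic energy between the minima at the two ends of the path at B3LYP-D3(BJ)/def2-SVP in the gas phase.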